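Notes to self on this cycloaddition. The two partners as drawn are `COC(=O)C[N+:5](=[CH2:2])[O-:1]` and `CS(=O)(=O)[C:9](C)=[CH2:3]`. On the first, N5 carries a formal plus charge and O1 a formal minus charge. C2 is a bare methylene end double-bonded to N5, and N5 also bears a methylene group attached to the methyl ester. On the second, C9 holds a methyl group and the methylsulfonyl group, while C3 is a bare methylene end.

The dipole ends, C2 and O1, have to add across C9-C3, and a five-membered ring closes. Two bonds form, and the atoms can pair in two ways. One pairing makes C2-C9 and O1-C3, as in `COC(=O)C[N+:5](=[CH2:2])[O-:1].CS(=O)(=O)[C:9](C)=[CH2:3]>>COC(=O)C[N:5]1[CH2:2][C@:9](C)(S(C)(=O)=O)[CH2:3][O:1]1`. The other makes C2-C3 and O1-C9, as in `COC(=O)C[N+:5](=[CH2:2])[O-:1].CS(=O)(=O)[C:9](C)=[CH2:3]>>COC(=O)C[N:5]1[CH2:2][CH2:3][C@@:9](C)(S(C)(=O)=O)[O:1]1`. In every case C2-N5 drops to a single bond, and C9-C3 drops to a single bond. Each pairing comes as endo or exo, with the methylsulfonyl group as the reference. That makes four paths from the same two molecules, named for the dipole atom that C9 ends up bonded to. The two paths at oxygen lead to `COC(=O)CN1CC[C@@](C)(S(C)(=O)=O)O1`. The endo path at carbon leads to `COC(=O)CN1C[C@](C)(S(C)(=O)=O)CO1`, and the exo path at carbon leads to `COC(=O)CN1C[C@@](C)(S(C)(=O)=O)CO1`. These are mirror images, but the hand drawn is arbitrary, as each path gives both enantiomers.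

The forecaster reasoned that the methylsulfonyl group would make C3 the electrophilic site. It reasoned that O1 should be the more nucleophilic end of the dipole and that O1-C3 should lead. The forecaster expected that the pairing of C2-C9 with O1-C3 would have the lower barriers. The forecaster thought that an endo arrangement would press the large sulfonyl group against the ester-bearing methylene, and that exo would be lower in each pair. The forecaster expected that the barriers would rise from the exo substituted carbon at carbon path through its endo partner and the exo substituted carbon at oxygen path to the endo substituted carbon at oxygen path.

Energies are given in electronic energy at ωB97M-V/def2-TZVP//B3LYP-D3(BJ)/def2-SVP in the gas phase and a barrier is counted from the separated molecules, unless something else is named. The blind forecast that the barriers would rise in the order the exo substituted carbon at carbon path, the endo substituted carbon at carbon path, the exo substituted carbon at oxygen path and the endo substituted carbon at oxygen path does not hold: in rising order of the barrier in electronic energy above the separated molecules at ωB97M-V/def2-TZVP//B3LYP-D3(BJ)/def2-SVP in the gas phase: the endo substituted carbon at oxygen path, 2.9 kcal/mol, and the endo substituted carbon at carbon path, 3.2 kcal/mol, about the same; the exo substituted carbon at oxygen path, 7.0 kcal/mol, and the exo substituted carbon at carbon path, 8.0 kcal/mol, about the same.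

Now the four transition states, one at a time. By bond order is meant the Wiberg bond order in the IAO basis, at B3LYP-D3(BJ)/def2-SVP.

Starting with the endo substituted carbon at carbon path: C2-C9 has made 36% of its change in bond order at the transition state of the endo substituted carbon at carbon path, and O1-C3 has made 44% of its change in bond order. Taking the two bonds as a pair, on average the two forming bonds stand at 40% of their change in bond order, and the transition state of the endo substituted carbon at carbon path is central.

Over to the exo substituted carbon at oxygen path, where the pairing changes: C2-C3 has made 42% of its change in bond order at the transition state of the exo substituted carbon at oxygen path, and O1-C9 has made 30% of its change in bond order. For this pair, on average the two forming bonds stand at 36% of their change in bond order, and the transition state of the exo substituted carbon at oxygen path is early.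

The endo substituted carbon at oxygen path has the same pairing: C2-C3 has made 44% of its change in bond order at the transition state of the endo substituted carbon at oxygen path, and O1-C9 has made 30% of its change in bond order. Here on average the two forming bonds stand at 37% of their change in bond order, and the transition state of the endo substituted carbon at oxygen path is early.

Back to the carbon pairing for the exo substituted carbon at carbon path: C2-C9 has made 41% of its change in bond order at the transition state of the exo substituted carbon at carbon path, and O1-C3 has made 44% of its change in bond order. At the transition state of the exo substituted carbon at carbon path, O1-C3 and C2-C9 are about equally far along. For the pair, on average the two forming bonds stand at 42% of their change in bond order at the transition state of the exo substituted carbon at carbon path, and the transition state of the exo substituted carbon at carbon path is central.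

Now the barriers side by side, starting with the two endo paths: the barrier in electronic energy above the separated molecules at ωB97M-V/def2-TZVP//B3LYP-D3(BJ)/def2-SVP in the gas phase of the endo substituted carbon at carbon path and that of the endo substituted carbon at oxygen path lie 0.3 kcal/mol apart, which counts as about the same. The endo substituted carbon at oxygen path and the endo substituted carbon at carbon path lie too close to name a winner.

Turning to an exo path, the barrier in electronic energy above the separated molecules at ωB97M-V/def2-TZVP//B3LYP-D3(BJ)/def2-SVP in the gas phase of the exo substituted carbon at oxygen path lies 4.1 kcal/mol above that of the endo substituted carbon at oxygen path. The series spans a range of 5.1 kcal/mol between the lowest and the highest value of the barrier in electronic energy above the separated molecules at ωB97M-V/def2-TZVP//B3LYP-D3(BJ)/def2-SVP in the gas phase in the series.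

How evenly do the two forming bonds move on each path? The calculation sets them out this way, in rising order of the synchronicity at the transition state: the endo substituted carbon at oxygen path, 0.81, and the exo substituted carbon at oxygen path, 0.83, about the same; the endo substituted carbon at carbon path, 0.91; the exo substituted carbon at carbon path, 0.97.

On to the products, in rising order of the reaction energy in electronic energy between the separate, relaxed molecules of the two sides at ωB97M-V/def2-TZVP//B3LYP-D3(BJ)/def2-SVP in the gas phase: the endo substituted carbon at oxygen path, -41.2 kcal/mol, and the exo substituted carbon at oxygen path, -41.2 kcal/mol, about the same; the endo substituted carbon at carbon path, -39.9 kcal/mol, and the exo substituted carbon at carbon path, -39.9 kcal/mol, about the same.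

One more set of barriers, for comparison. The endo substituted carbon at carbon path has a barrier on the endo substituted carbon at carbon path of -4.9 kcal/mol in electronic energy above the separated molecules at B3LYP-D3(BJ)/def2-SVP in the gas phase. The exo substituted carbon at oxygen path has a barrier on the exo substituted carbon at oxygen path of -1.9 kcal/mol in electronic energy above the separated molecules at B3LYP-D3(BJ)/def2-SVP in the gas phase. The endo substituted carbon at oxygen path has a barrier on the endo substituted carbon at oxygen path of -5.7 kcal/mol in electronic energy above the separated molecules at B3LYP-D3(BJ)/def2-SVP in the gas phase. The exo substituted carbon at carbon path has a barrier on the exo substituted carbon at carbon path of -0.4 kcal/mol in electronic energy above the separated molecules at B3LYP-D3(BJ)/def2-SVP in the gas phase.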